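`Clc1ccccc1[CH2:3][C:5]Cl`

The bonds to be made and broken, H3-C5 and H3-C3, are read off the drawn reaction: `Clc1ccccc1[CH2:3][C:5]Cl>>Clc1ccccc1/[CH:3]=[CH:5]/Cl`. As drawn, from left to right, this step is a 1,2-shift of hydrogen in a singlet carbene.

The reactant is a benzene ring that carries a side chain of two carbons. The ring has six carbons. One chlorine stands on the ring carbon next to the one that bears the chain, and the other four ring carbons each bear a hydrogen. In the chain, C3 is the carbon joined to the ring. It bears two hydrogens, H3 being one of them, and its remaining bond goes to C5. C5 is the carbene carbon: as drawn it has two neighbours, C3 and a second chlorine, and it bears no hydrogen. No atom in the drawing has a formal charge.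

Reactant and product have the same atoms, and there is no partner molecule in the equation. The reacting atoms are C3, C5 and H3, and C3 and C5 are directly bonded neighbours. H3-C5 forms and H3-C3 breaks, and C3-C5 rises to a double bond. Neither carbon-chlorine bond is on the list of changes, and neither is any bond of the ring. The second hydrogen on C3 keeps its bond as well.

The product has a new double bond between C3 and C5. C3 now bears the ring and one hydrogen, C5 bears the chlorine and the former H3, and as drawn the ring and that chlorine stand trans across the double bond.

Counted from the reactant at its lowest located minimum; in this class one molecule passes through the saddle point; all at B3LYP-D3(BJ)/def2-SVP in the gas phase, the geometries and harmonic frequencies too. Added here is the change in zero-point energy, the energy that a molecule's vibrations keep even at absolute zero. A correction of -2.0 kcal/mol leads from 10.0 kcal/mol in electronic energy to 8.0 kcal/mol with zero-point energy. Four in five of 117 counted reactions of the class show a correction from -2.6 kcal/mol to -1.6 kcal/mol, median -2.0 kcal/mol. A margin of 0.6 kcal/mol around the electronic barrier less 2.0 kcal/mol took in at least four in five of these reactions: keep it for a further reaction. 10.0 kcal/mol less 2.0 kcal/mol leaves 8.0 kcal/mol; computed: 8.0 kcal/mol; the gap, 0.0 kcal/mol, lies inside the margin.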